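Four atoms make up the ring at the saddle point in which the bonds of this step change: `C[CH2:8][C@@H:7](C)[NH:3][CH:4]=O>>C[CH2:8][CH:4]=O.[H]/[N:3]=[CH:7]\C`. In this step a carbon-carbon bond forms, a carbon-carbon bond breaks, a carbon-nitrogen bond breaks and a carbon-nitrogen single bond becomes a double bond; the steps of its class, steps that start from one molecule, taken from two public data sets and computed anew, all share this pattern of bonds between the same elements. The sorting looks at the changing bonds and at which of them share an atom, at nothing beyond in the molecule; the members hold up to 10 non-hydrogen atoms. The reactant is a formamide whose nitrogen, N3, carries one hydrogen and a sec-butyl group. N3 is bonded to the formyl carbon C4, which bears one hydrogen and a double bond to oxygen. The sec-butyl group is attached to N3 through its stereocentre, C7, which bears one hydrogen, a methyl group and the methylene carbon C8; C8 carries a second methyl group. C8-C7 breaks, which parts the methylene carbon from the stereocentre, and N3-C4 breaks, which parts the formyl carbon from the nitrogen. C8-C4 forms between the methylene carbon and the formyl carbon, and C7-N3 rises to a double bond. One molecule gives two. In the new aldehyde, propanal, C4 bears its oxygen, its hydrogen and the new bond to C8, and C8 is the methylene carbon of an ethyl group. In the new imine, ethanimine, C7 bears one hydrogen and a methyl group and is a stereocentre no longer, and N3 bears one hydrogen. The two barriers are taken from the minimum at the reactant end of the path; one level serves throughout, B3LYP-D3(BJ)/def2-SVP, for geometries and harmonic frequencies too; free energies are for an ideal gas at 1 atm, 298.15 K; in this class one molecule passes through the saddle point. Zero-point energy, thermal enthalpy and entropy all change on the way up; the first two changes, and minus the temperature times the third, make the electronic barrier a free energy of activation. The electronic barrier of this step, 98.8 kcal/mol, becomes 95.0 kcal/mol in free energy: the correction amounts to -3.8 kcal/mol. -0.1 kcal/mol is the entropy term by itself: translation and nearly all rotation of the single molecule carry through to the saddle point unchanged. -3.0 kcal/mol is the median correction over 151 of the class's steps, and -4.1 kcal/mol to -1.5 kcal/mol holds four in five of them; the step told here lies inside that range. Taking 3.0 kcal/mol off the electronic barrier of each of these steps gave the one in free energy to within 1.5 kcal/mol in at least four cases in five: the margin to keep. 98.8 kcal/mol less 3.0 kcal/mol leaves 95.8 kcal/mol; computed: 95.0 kcal/mol; the gap, 0.8 kcal/mol, lies inside the margin.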